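Bonds to make in `[CH:8]#[N+:9][CH2-:6].CCC(=O)/[CH:3]=[CH:5]/C>>CCC(=O)[C@@H:3]1[CH2:6][N:9]=[CH:8][C@H:5]1C`: C8-C5 and C6-C3. Nothing breaks outright; C5-C3 drops to a single bond and C8-N9 to a double bond.

Reading the left side: in the ylide C8 carries one hydrogen and is triple-bonded to N9, N9 carries the formal positive charge, and C6 is the methylene end with the formal negative charge. In the ketone C3 and C5 share the double bond, C3 is bonded to the carbonyl carbon, whose other side is an ethyl group, and C5 carries a methyl group. The alkene is drawn trans. On the right side C8 is bonded to C5 and C6 to C3, so N9 stands between C6 and C8 in the new ring. The product as drawn holds a five-membered ring with one nitrogen in it, and its ketone group is still there. C3 and C5 are both stereocentres in the product as drawn.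

The step drawn here, read from left to right, is a 1,3-dipolar cycloaddition of a nitrile ylide to an alkene.

The carbonyl group on C3 is non-reacting, and the transition state has the s-cis shape: the oxygen of that group stands on the same side of its bond to C3 as the double bond C5-C3.

One convention for these notes: unless the sentence names something else, read every energy as electronic energy at B3LYP-D3(BJ)/def2-SVP in the gas phase and every barrier as measured from the complex of the two partners. Also, by bond order is meant the Wiberg bond order in the IAO basis, by charge the IAO charge.

Where does the transition state lie? 30% of the stretch of the path in which the bonds change lies before the transition state. Eyes on C8-C5 and C6-C3 there: at 30% of the stretch of the path in which the bonds change, the electronic energy at B3LYP-D3(BJ)/def2-SVP in the gas phase is 6.0 kcal/mol above the complex of the two partners, with C8-C5 at 2.26 Å (bond order 0.29), C6-C3 at 2.77 Å (0.14).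

How far have the two forming bonds come in bond order at the transition state? At the transition state the two forming bonds stand, on average, at 22% of their change in bond order; under 40% counts as early and over 60% as late, so it is early; the per cent of the stretch measures something else, the place on the way.

How high is the barrier? The calculation gives a barrier of 6.0 kcal/mol above the complex of the two partners, in electronic energy at B3LYP-D3(BJ)/def2-SVP in the gas phase. Right beside it stands a barrier of 7.0 kcal/mol above the complex of the two partners, in electronic energy at ωB97M-V/def2-TZVP//B3LYP-D3(BJ)/def2-SVP in the gas phase.

Do C8-C5 and C6-C3 change together or one after the other? Along the path C8-C5 changes before C6-C3. Bond by bond, C8-C5 reaches half of its change at 42% of the stretch of the path in which the bonds change, and C6-C3 reaches half of its change at 61% of that stretch. The path has a single stage.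

C6 is the methylene end and C3 the carbon next to the carbonyl group. Back to C8-C5 and C6-C3: at 99% of the stretch of the path in which the bonds change, the electronic energy at B3LYP-D3(BJ)/def2-SVP in the gas phase is 49.7 kcal/mol below the complex of the two partners, with C8-C5 at 1.52 Å (bond order 0.98), C6-C3 at 1.77 Å (0.86). From the point at 99% of that stretch the energy has 10.4 kcal/mol yet to fall to the minimum at the product end of the path. The step as a whole carries a -60.1 kcal/mol reaction energy between the minima at the two ends of the path, in electronic energy at B3LYP-D3(BJ)/def2-SVP in the gas phase. For steps of this kind the more reliable ωB97M-V/def2-TZVP puts the reaction energy about 8 kcal/mol lower than B3LYP-D3(BJ)/def2-SVP does, which would make it about -68 kcal/mol for this step.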